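Picture the forecaster's first thought on seeing the two structures: the forecaster reasoned that this is a shift of a vinyl carbon from one atom to that atom's own neighbour. Let me show you what was on the page. The reactant is `[H]/N=C(/C)[N+:5](C)([O-:6])[CH:2]=C`, with a formal positive charge on N5 and a formal negative charge on O6. The product is `[H]/N=C(/C)[N:5](C)[O:6][CH:2]=C`, drawn without formal charges. N5 carries a methyl group, the carbon of the imine unit, the oxide oxygen and the vinyl carbon C2. Two bonds change: N5-C2 breaks and C2-O6 forms. N5 and O6 are bonded to each other in both structures, so the three reacting atoms close a ring of three atoms at the transition state.

What did the forecaster make of that ring? The forecaster pictured C2 bridging N5 and O6 while the nitrogen-oxygen bond would stay intact. It reasoned that such a bridge should force both partial bonds to be long and alike in length, and it expected the forming bond to be the more stretched of the two. The forecaster thought that the vinyl group would migrate more easily than a saturated carbon would, since its pi system could take up density from the oxide. The forecaster judged that the imine-bearing substituent on N5 should make the departure of C2 less costly. It also expected a release of energy, since a charge-separated structure would become a neutral one, and it reasoned that this release should pull the transition state toward the reactant side. The forecaster concluded that the bridged shape would offset that pull, so that its label for the transition state should be central. For the barrier the forecaster expected the cost of a constrained ring, eased by the vinyl group.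

Now to the calculation, and geometry comes before energy. Where does C2 stand at the saddle point? The calculation gives C2-O6 at 1.64 Å and N5-C2 at 1.59 Å at the transition state. For reference it gives an N5-C2 distance of 1.48 Å at the reactant end of the path and a C2-O6 distance of 1.37 Å at the product end of the path.

How far have the two bonds changed? A convention is needed here: by bond order is meant the Wiberg bond order in the IAO basis, by charge the IAO charge, at B3LYP-D3(BJ)/def2-SVP. The calculation finds a C2-O6 bond order of 0.55 at the transition state and an N5-C2 bond order of 0.65. In terms of progress, C2-O6 has covered 49% of the way to its product bond order, and N5-C2 has covered 30% of the way to its product bond order. At the transition state, C2-O6 is further along than N5-C2. On average, the two forming and breaking bonds have made 39% of their change in bond order on average at the transition state. As for the course of the path, along the path the bonds change in one stage.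

You may also ask where the charge goes. The calculation starts with O6 with a charge of -0.69 e at the reactant end of the path and N5 with a charge of 0.24 e. At the saddle point it gives O6 with a charge of -0.45 e at the transition state and N5 with a charge of 0.11 e.

How high is the climb? One more convention: barriers are counted from the minimum at the reactant end of the path; unless something else is named they are given in electronic energy, in the gas phase, at ωB97M-V/def2-TZVP//B3LYP-D3(BJ)/def2-SVP. The calculation gives a barrier of 29.7 kcal/mol in electronic energy above the minimum at the reactant end of the path at ωB97M-V/def2-TZVP//B3LYP-D3(BJ)/def2-SVP in the gas phase. Across the methods, the same saddle point gives a barrier in electronic energy above the minimum at the reactant end of the path in the gas phase of 27.3 kcal/mol at B3LYP-D3(BJ)/def2-SVP, 29.8 kcal/mol at M06-2X/def2-TZVP and 29.7 kcal/mol at ωB97M-V/def2-TZVP. For the whole step it gives a reaction energy of -27.3 kcal/mol in electronic energy between the minima at the two ends of the path at ωB97M-V/def2-TZVP//B3LYP-D3(BJ)/def2-SVP in the gas phase.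

Now take the forecast item by item. On the forming bond: the blind forecast of 2.00 Å for C2-O6 at the transition state came out 0.36 Å too long. On the breaking bond: the forecast of 1.90 Å for N5-C2 came out 0.31 Å too long. On the character of the saddle point: the blind forecast that the transition state would be central does not hold: this is an early transition state. On the barrier: the blind forecast of 33.0 kcal/mol for the barrier in electronic energy above the minimum at the reactant end of the path at ωB97M-V/def2-TZVP//B3LYP-D3(BJ)/def2-SVP in the gas phase came out 3.3 kcal/mol too high.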